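`C[C:7](=[O:5])[C@@:1](O)([O-:2])[C:4](F)(F)F`

How high is the barrier of this step, and which of the numbers quoted for it deserves the name?

Let us begin with what the drawing shows. C1 carries a hydroxyl group, the negatively charged oxygen O2, the trifluoromethyl carbon C4 and the neighbouring carbon C7. C7 is a carbonyl carbon, double-bonded to O5, and it also bears a methyl group. The step as drawn is `C[C:7](=[O:5])[C@@:1](O)([O-:2])[C:4](F)(F)F>>C[C@:7]([O-:5])([C:1](O)=[O:2])[C:4](F)(F)F`.

As drawn, from left to right, this step is a 1,2-shift of a carbon group in the hydroxide adduct of an aliphatic 1,2-diketone, the migration step of the benzilic acid rearrangement.

Compare the two sides and you can read off the changes. C4-C7 forms and C1-C4 breaks, so the trifluoromethyl group ends up on C7. O2-C1 rises to a double bond, and C7-O5 drops to a single bond. On the right, C1 is the carbon of a carboxylic acid, and O5 holds the negative charge.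

Before looking at any number, think about what the structures alone would suggest. The forecaster reasoned that the charged oxygen on C1 would push electron density toward the bond to C4, and that the carbonyl carbon C7 would take up the migrating group. The forecaster thought the fluorines should stabilise the partial negative charge on C4 in a bridged structure. The forecaster judged that C1-C4 would have to loosen considerably, and that the barrier should therefore not be very low. For the energy of the whole step, the forecaster argued that a carboxylic acid should be a gain, and that the neighbouring groups should stabilise the new charge on O5. The forecaster concluded that the step should run clearly downhill.

Now for the numbers, and first the convention behind them: energies are given in electronic energy at ωB97M-V/def2-TZVP//B3LYP-D3(BJ)/ma-def2-SVP (with p functions on hydrogen) in a conductor-like polarizable continuum model of water, unless something else is named, and a barrier is counted from the reactant at its lowest located minimum; the geometries were optimised in that medium too.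

For the saddle point of this migration, the calculation arrives at a barrier in electronic energy above the reactant at its lowest located minimum at ωB97M-V/def2-TZVP//B3LYP-D3(BJ)/ma-def2-SVP (with p functions on hydrogen) in a conductor-like polarizable continuum model of water that comes to 22.9 kcal/mol. The blind forecast of 22.0 kcal/mol for the barrier in electronic energy above the reactant at its lowest located minimum at ωB97M-V/def2-TZVP//B3LYP-D3(BJ)/ma-def2-SVP (with p functions on hydrogen) in a conductor-like polarizable continuum model of water lies 0.9 kcal/mol under the calculated value and counts as a hit.

That is one number, and you asked about the others, so let us walk through the kinds of energy in turn. Zero-point energy comes first, and with it the calculation has a barrier in electronic energy with zero-point energy above the reactant at its lowest located minimum at ωB97M-V/def2-TZVP//B3LYP-D3(BJ)/ma-def2-SVP (with p functions on hydrogen) in a conductor-like polarizable continuum model of water that comes to 22.0 kcal/mol.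

The enthalpy of activation is the difference in enthalpy between the saddle point and the reactant.

For this quantity, the step has a barrier in enthalpy above the reactant at its lowest located minimum at ωB97M-V/def2-TZVP//B3LYP-D3(BJ)/ma-def2-SVP (with p functions on hydrogen) in a conductor-like polarizable continuum model of water that comes to 21.9 kcal/mol.

Free energy is the next kind, and here we find a barrier in free energy (harmonic, 1 atm) above the reactant at its lowest located minimum at ωB97M-V/def2-TZVP//B3LYP-D3(BJ)/ma-def2-SVP (with p functions on hydrogen) in a conductor-like polarizable continuum model of water that comes to 21.3 kcal/mol. The shift can also be stated on its own. Going from electronic energy to free energy (harmonic, 1 atm) at B3LYP-D3(BJ)/ma-def2-SVP (with p functions on hydrogen) in a conductor-like polarizable continuum model of water lowers the barrier, counted from the reactant at its lowest located minimum, by 1.6 kcal/mol.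

The treatment of the low modes is another choice, and the Grimme version yields a barrier in free energy (low modes after Grimme, 1 atm) above the reactant at its lowest located minimum at ωB97M-V/def2-TZVP//B3LYP-D3(BJ)/ma-def2-SVP (with p functions on hydrogen) in a conductor-like polarizable continuum model of water that comes to 21.6 kcal/mol.

The standard state remains. The harmonic treatment gives a barrier in free energy (harmonic, 1 M) above the reactant at its lowest located minimum at ωB97M-V/def2-TZVP//B3LYP-D3(BJ)/ma-def2-SVP (with p functions on hydrogen) in a conductor-like polarizable continuum model of water that comes to 21.3 kcal/mol, and the Grimme treatment gives a barrier in free energy (low modes after Grimme, 1 M) above the reactant at its lowest located minimum at ωB97M-V/def2-TZVP//B3LYP-D3(BJ)/ma-def2-SVP (with p functions on hydrogen) in a conductor-like polarizable continuum model of water that comes to 21.6 kcal/mol.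

You should also ask where the count starts. Begin it at the minimum at the reactant end of the path, and the step has a barrier in electronic energy above the minimum at the reactant end of the path at ωB97M-V/def2-TZVP//B3LYP-D3(BJ)/ma-def2-SVP (with p functions on hydrogen) in a conductor-like polarizable continuum model of water that comes to 22.9 kcal/mol.

Last, let us see where the step leads.

The path ends with a -4.5 kcal/mol reaction energy in electronic energy between the minima at the two ends of the path at ωB97M-V/def2-TZVP//B3LYP-D3(BJ)/ma-def2-SVP (with p functions on hydrogen) in a conductor-like polarizable continuum model of water.

The geometry level gives a -4.1 kcal/mol reaction energy in electronic energy between the minima at the two ends of the path at B3LYP-D3(BJ)/ma-def2-SVP (with p functions on hydrogen) in a conductor-like polarizable continuum model of water.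

The separate molecules show a -5.3 kcal/mol reaction energy in electronic energy between the separate, relaxed molecules of the two sides at ωB97M-V/def2-TZVP//B3LYP-D3(BJ)/ma-def2-SVP (with p functions on hydrogen) in a conductor-like polarizable continuum model of water.

The blind forecast of -14.0 kcal/mol for the reaction energy in electronic energy between the separate, relaxed molecules of the two sides at ωB97M-V/def2-TZVP//B3LYP-D3(BJ)/ma-def2-SVP (with p functions on hydrogen) in a conductor-like polarizable continuum model of water lies 8.7 kcal/mol under the calculated value.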